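Student: Which bonds change in this step, and how high is its barrier?

Tutor: Look at the drawing: `C[Se@:5](=[O:8])[CH2:2][CH2:1]C#N>>C[Se:5][OH:8].N#C[CH:1]=[CH2:2]`. As drawn, from left to right, this step is a selenoxide syn elimination. Se5 carries a methyl group, the doubly bonded O8 and the methylene carbon C2, and it is drawn as a stereocentre. C2 is joined to C1, which bears the cyano group and H1. H1 passes from C1 to O8: the H1-C1 bond breaks and the H1-O8 bond forms. The C2-Se5 bond breaks as well. C1-C2 rises to a double bond, and Se5-O8 drops to a single bond. At the saddle point, C1, C2, Se5, O8 and H1 form a ring of five atoms. One product has the methyl group and O8 on Se5, with the former H1 on O8; the other is the alkene, with the cyano group on C1 and C2 as its methylene end.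

As its zero a barrier has the reactant at its lowest located minimum; every structure stays as optimised in the gas phase; a solvent model changes the energy alone; barriers are told in electronic energy, at B3LYP-D3(BJ)/def2-SVP. For this step the calculation gives a barrier of 13.4 kcal/mol in the gas phase and of 14.2 kcal/mol in a conductor-like polarizable continuum model of acetonitrile; the shift with the change of medium is +0.8 kcal/mol. Among the steps counted for the class, 134 in all, the barrier shifts by a median of +2.1 kcal/mol, in eight of ten steps by +0.8 kcal/mol to +3.0 kcal/mol; this step is one of the counted; it lies at the lower edge of that span. If a further step of this class is in question, to get the barrier in the conductor-like model of acetonitrile, add 2.1 kcal/mol to the one in the gas phase, the margin being 1.3 kcal/mol, the span's greatest distance from the median; that margin is on the change of medium alone; more than half of the median shift is margin here (1.3 kcal/mol of 2.1 kcal/mol): the direction carries to a further step, the size much less so. This step's barrier by the rule is 13.4 kcal/mol plus 2.1 kcal/mol, which is 15.5 kcal/mol; in the conductor-like model of acetonitrile the calculation finds 14.2 kcal/mol; the gap, 1.3 kcal/mol, lies inside the margin; the barrier in the gas phase, left as it is, lies 0.8 kcal/mol from the value computed in the conductor-like model of acetonitrile: nearer than the rule's estimate.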